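Question: for the step `Clc1ccccc1-c1cc[c:2]2c(c1)[c:9]([C:4](=[O:6])[O-:7])[n:10][o:3]2>>[O:6]=[C:4]=[O:7].Clc1ccccc1-c1cc[c:2]([O-:3])c([C:9]#[N:10])c1`, which bonds change, in what order, where does the transition state lie, and how high is the barrier?

Answer: C9 is a carbon of a five-membered ring and carries the carboxylate group, whose carbon is C4, with O6 and O7 attached to it; O7 bears the formal negative charge as drawn. Inside the ring, C9 is bonded to N10, N10 to O3, and O3 to C2, a carbon of the fused six-membered ring. A phenyl ring bearing chlorine is attached to that six-membered ring, para to C2.

On the right of the arrow, C4 with O6 and O7 is carbon dioxide. C9 and N10 make up the cyano group, and O3, bonded to C2 alone, carries the negative charge. So two bonds break, C4-C9 and N10-O3, and no bond forms. In the drawing, O7-C4 rises to a double bond and C9-N10 rises to a triple bond.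

The step drawn here, read from left to right, is a Kemp decarboxylation, in which a 1,2-benzisoxazole-3-carboxylate loses carbon dioxide as the N-O bond breaks, drawn as one step.

N10-O3 lies in the five-membered ring, and C4-C9 joins the carboxylate group to that ring. Two things stay open in the drawing: the height of the climb and the way the two bonds share the path.

In what comes, unless something else is named, barriers are counted from the minimum at the reactant end of the path and given in electronic energy, in a conductor-like polarizable continuum model of acetonitrile, at B3LYP-D3(BJ)/ma-def2-SVP (with p functions on hydrogen); the geometries were optimised in that medium too. Throughout, the bond orders are of Wiberg's kind, in the IAO basis.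

Take C4-C9 and N10-O3: 26% into the stretch of the path in which the bonds change, the electronic energy at B3LYP-D3(BJ)/ma-def2-SVP (with p functions on hydrogen) in a conductor-like polarizable continuum model of acetonitrile stands at 13.5 kcal/mol above the minimum at the reactant end of the path; C4-C9 is 1.61 Å long (bond order 0.78), N10-O3 is 1.78 Å long (0.74).

Where does the transition state lie? 55% of the stretch of the path in which the bonds change lies before the transition state. On the bonds themselves, at the transition state the two breaking bonds stand, on average, at 56% of their change in bond order; under 40% counts as early and over 60% as late, so it is central; the per cent of the stretch measures something else, the place on the way. Which of the two bonds has come further at that saddle point? N10-O3 is further along than C4-C9 at the transition state.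

How high is the transition state? The calculation gives a barrier of 20.2 kcal/mol at B3LYP-D3(BJ)/ma-def2-SVP (with p functions on hydrogen) in a conductor-like polarizable continuum model of acetonitrile, in electronic energy, above the minimum at the reactant end of the path. Beside it stands a barrier of 28.0 kcal/mol at ωB97M-V/def2-TZVP//B3LYP-D3(BJ)/ma-def2-SVP (with p functions on hydrogen) in a conductor-like polarizable continuum model of acetonitrile, in electronic energy, above the minimum at the reactant end of the path.

Do C4-C9 and N10-O3 change together or one after the other? Along the path N10-O3 changes before C4-C9. At what point of the stretch is each bond half changed? N10-O3 is half changed at 43% of the stretch of the path in which the bonds change, and C4-C9 is half changed at 59% of that stretch. Along the path the bonds change in one stage.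

Take the same two bonds, C4-C9 and N10-O3, once more: 99% into the stretch of the path in which the bonds change, the electronic energy at B3LYP-D3(BJ)/ma-def2-SVP (with p functions on hydrogen) in a conductor-like polarizable continuum model of acetonitrile stands at 3.8 kcal/mol above the minimum at the reactant end of the path; C4-C9 is 2.28 Å long (bond order 0.07), N10-O3 is 2.51 Å long (0.04).

From the point at 99% of that stretch the energy has 29.7 kcal/mol yet to fall to the minimum at the product end of the path. Overall the step has a reaction energy of -25.9 kcal/mol at B3LYP-D3(BJ)/ma-def2-SVP (with p functions on hydrogen) in a conductor-like polarizable continuum model of acetonitrile, in electronic energy, between the minima at the two ends of the path.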